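Exam question: what happens, bond by bond, when the nitrile sulfide `C#[N+][S-]` meets propyne `C#CC` and gives the ring `Cc1cnsc1`?

Answer: start with the labelled partners, `[CH:6]#[N+:1][S-:8]` and `C[C:2]#[CH:7]`. In the nitrile sulfide, C6 carries one hydrogen and is triply bonded to N1, which bears the formal positive charge. N1 is also joined to S8, which bears the formal negative charge. C6 and S8 are therefore the two ends of a chain of three atoms. In propyne, C2 carries the methyl group, C7 carries a hydrogen, and a triple bond joins the two. The two ends of that triple bond thus differ in what sits on them.

The product as drawn, `C[c:2]1[cH:6][n:1][s:8][cH:7]1`, is a five-membered ring of C2, C6, N1, S8 and C7. The methyl group stays on C2, and the hydrogens stay on C6 and C7. Reading round the ring, C6 is bonded to C2 and S8 is bonded to C7, so two bonds form: C6-C2 and S8-C7. The methyl-bearing carbon therefore stands next to C6, and S8 is flanked by N1 and the hydrogen-bearing C7. No bond breaks. C6-N1 and C2-C7 are triple bonds in the partners and remain links of the ring.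

As drawn, from left to right, this step is a 1,3-dipolar cycloaddition of a nitrile sulfide to an alkyne.

Three things are open. Where on the path does the transition state lie? How high is it? Do the two new bonds change together or one after the other?

What follows is electronic energy at B3LYP-D3(BJ)/def2-SVP in the gas phase wherever nothing else is named, with each barrier counted from the complex of the two partners. For the bonds, the bond orders are of Wiberg's kind, in the IAO basis and the charges are IAO charges.

Following the path from the reactant end, the saddle point is the place to find, and the transition state comes at 19% of the stretch of the path in which the bonds change. Its height is a 12.3 kcal/mol barrier in electronic energy above the complex of the two partners at B3LYP-D3(BJ)/def2-SVP in the gas phase, with a 15.6 kcal/mol barrier in electronic energy above the complex of the two partners at ωB97M-V/def2-TZVP//B3LYP-D3(BJ)/def2-SVP in the gas phase beside it. Judged by how far the bond changes have come, the transition state is early.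

How do the two new bonds compare at that saddle point? C6-C2 and S8-C7 are about equally far along at the transition state.

The next thing to look at is the distance within each pair of atoms, C6 to C2 and S8 to C7, along with the bond order of each pair. In the calculation, at 26% of the stretch of the path in which the bonds change the electronic energy at B3LYP-D3(BJ)/def2-SVP in the gas phase is 11.3 kcal/mol above the complex of the two partners, with C6-C2 at 2.11 Å (bond order 0.37), S8-C7 at 2.81 Å (0.31).

Where does each new bond pass the middle of its own change? C6-C2 reaches half of its change at 37% of the stretch of the path in which the bonds change, and S8-C7 reaches half of its change at 43% of that stretch.

What shape does the whole change take? Along the path the bonds change in one stage.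

The last place to look at lies at the close of the stretch, and the same two pairs of atoms are again the ones to read. At 99% of the stretch of the path in which the bonds change the electronic energy at B3LYP-D3(BJ)/def2-SVP in the gas phase is 70.3 kcal/mol below the complex of the two partners, with C6-C2 at 1.44 Å (bond order 1.19), S8-C7 at 1.88 Å (1.11).

At 99% of that stretch the path is not yet at its end: the energy there lies 8.3 kcal/mol above the minimum at the product end of the path. The step has a reaction energy of -78.6 kcal/mol in electronic energy between the minima at the two ends of the path at B3LYP-D3(BJ)/def2-SVP in the gas phase.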